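Take a look at the two partners, `CC[C:4](C)=[C:1]=O` and `[CH2:3]=[O:7]`. In the ketene, C4 carries an ethyl group and a methyl group and is doubly bonded to C1, and C1 is doubly bonded to its own oxygen. In formaldehyde, C3 is a methylene end, doubly bonded to O7. What comes out? The product is `CC[C@:4]1(C)[C:1](=O)[O:7][CH2:3]1`. This product has a four-membered ring. Read it round: C4 is joined to C1, C1 to O7, O7 to C3, and C3 back to C4. The ethyl and methyl groups are still on C4, and C1 keeps its own oxygen as a carbonyl group. Nothing leaves: every heavy atom of the two partners ends up in the product.

Which bonds have to change? Compare the drawings atom by atom. C4-C3 forms, and it joins carbon to carbon: the ketene end with the two alkyl groups meets the methylene end of the other partner. C1-O7 forms as well, and it joins the central ketene carbon to the oxygen of formaldehyde. C4-C1 drops to a single bond. C3-O7 drops to a single bond too.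

That leaves three things open for you. How high is the barrier? Where on the path does the transition state lie? And do the two new bonds change together or one after the other?

Two conventions for what comes next. Unless something else is named, an energy here is an electronic energy at B3LYP-D3(BJ)/def2-SVP in the gas phase, and a barrier is counted from the complex of the two partners. Charges are IAO charges and bond orders are Wiberg bond orders in the IAO basis.

Now walk the path from the reactant end. What should you look at? Look at the two contacts that become the new bonds, C4-C3 and C1-O7. In the calculation, at 3% of the stretch of the path in which the bonds change the electronic energy at B3LYP-D3(BJ)/def2-SVP in the gas phase is 17.0 kcal/mol above the complex of the two partners, with C4-C3 at 2.43 Å (bond order 0.11), C1-O7 at 2.37 Å (0.05).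

Next, go to the top of the climb. How high is it? The computed profile has a barrier of 26.9 kcal/mol in electronic energy above the complex of the two partners at B3LYP-D3(BJ)/def2-SVP in the gas phase. Right beside it belongs a barrier of 27.7 kcal/mol in electronic energy above the complex of the two partners at ωB97M-V/def2-TZVP//B3LYP-D3(BJ)/def2-SVP in the gas phase.

And where does that saddle point stand on the way from one end to the other? The transition state lies at 30% of the stretch of the path in which the bonds change. Judged by how far the bond changes have come, the transition state is early.

Now your last question, on the two new bonds. Do they change together or one after the other? Take each one in turn. C4-C3 is half changed at 39% of the stretch of the path in which the bonds change. C1-O7 is half changed at 43% of that stretch. And the shape of the whole path? The path runs in one stage.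

Walk on now to the product end, where the ring of the product comes into view, and read the same two bonds once more. Along the computed path, at 98% of the stretch of the path in which the bonds change the electronic energy at B3LYP-D3(BJ)/def2-SVP in the gas phase is 18.3 kcal/mol below the complex of the two partners, with C4-C3 at 1.58 Å (bond order 0.94), C1-O7 at 1.38 Å (0.99).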